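We have two bonds to talk about in `COCC[S:7]C.COC[CH2:9][Br:1]>>COCC[S@@+:7](C)[CH2:9]COC.[Br-:1]`: S7-C9 forms and C9-Br1 breaks. The step drawn here, read from left to right, is a bimolecular alkylation of a sulfide by an alkyl halide to a sulfonium salt. Let us look at the partners on the board. S7 in `COCC[S:7]C` carries a methyl group and a two-carbon chain ending in a methoxy group, and C9 in `COC[CH2:9][Br:1]` is a methylene carbon bearing Br1. On the right, S7 bears three carbon substituents and a formal positive charge, and Br1 stands alone as bromide. Two neutral molecules go in and two ions come out.

How high is the barrier between these two ends? And when we say "the barrier", which number do we mean? How far does it move with the kind of energy, with the level, with the medium?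

We fix the convention here: unless something else is named, an energy here is an electronic energy at ωB97M-V/def2-TZVP on geometries from B3LYP-D3(BJ)/ma-def2-SVP (with p functions on hydrogen) in a conductor-like polarizable continuum model of acetonitrile, and a barrier is counted from the separated molecules; the geometries were optimised in that medium too. Our saddle point carries a barrier in electronic energy above the separated molecules at ωB97M-V/def2-TZVP//B3LYP-D3(BJ)/ma-def2-SVP (with p functions on hydrogen) in a conductor-like polarizable continuum model of acetonitrile that comes to 19.8 kcal/mol. That is where we start, and now we walk through the kinds of energy on that same saddle point, one at a time.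

Next on the board goes a barrier in electronic energy with zero-point energy above the separated molecules at ωB97M-V/def2-TZVP//B3LYP-D3(BJ)/ma-def2-SVP (with p functions on hydrogen) in a conductor-like polarizable continuum model of acetonitrile that comes to 20.4 kcal/mol. Enthalpy is the following stop, with a barrier in enthalpy above the separated molecules at ωB97M-V/def2-TZVP//B3LYP-D3(BJ)/ma-def2-SVP (with p functions on hydrogen) in a conductor-like polarizable continuum model of acetonitrile that comes to 20.4 kcal/mol. The free energy of activation is the difference in free energy between the saddle point and the starting state, the quantity that enters a rate expression. For our step the calculation has a barrier in free energy (harmonic, 1 atm) above the separated molecules at ωB97M-V/def2-TZVP//B3LYP-D3(BJ)/ma-def2-SVP (with p functions on hydrogen) in a conductor-like polarizable continuum model of acetonitrile that comes to 32.5 kcal/mol. We swap the treatment of the low modes and write a barrier in free energy (low modes after Grimme, 1 atm) above the separated molecules at ωB97M-V/def2-TZVP//B3LYP-D3(BJ)/ma-def2-SVP (with p functions on hydrogen) in a conductor-like polarizable continuum model of acetonitrile that comes to 33.7 kcal/mol. Then comes the standard state. Beside the harmonic entry we put a barrier in free energy (harmonic, 1 M) above the separated molecules at ωB97M-V/def2-TZVP//B3LYP-D3(BJ)/ma-def2-SVP (with p functions on hydrogen) in a conductor-like polarizable continuum model of acetonitrile that comes to 30.6 kcal/mol. Beside the low-mode entry we put a barrier in free energy (low modes after Grimme, 1 M) above the separated molecules at ωB97M-V/def2-TZVP//B3LYP-D3(BJ)/ma-def2-SVP (with p functions on hydrogen) in a conductor-like polarizable continuum model of acetonitrile that comes to 31.8 kcal/mol.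

What happens to the number if we hold the structures and change the level? With the saddle point and the minima on both sides kept as optimised at B3LYP-D3(BJ)/ma-def2-SVP (with p functions on hydrogen), the barrier in electronic energy above the separated molecules in a conductor-like polarizable continuum model of acetonitrile comes to 13.2 kcal/mol at B3LYP-D3(BJ)/ma-def2-SVP (with p functions on hydrogen), 13.6 kcal/mol at B3LYP-D3(BJ)/def2-TZVP, 19.5 kcal/mol at M06-2X/def2-TZVP, 17.2 kcal/mol at PBE0-D3(BJ)/def2-TZVP and 19.8 kcal/mol at ωB97M-V/def2-TZVP.

Our last question concerns the continuum, and we take the three media in turn. We begin with this one: going from the gas phase to a conductor-like polarizable continuum model of dichloromethane at B3LYP-D3(BJ)/ma-def2-SVP (with p functions on hydrogen), both on the geometries optimised in a conductor-like polarizable continuum model of acetonitrile, in electronic energy, lowers the barrier, counted from the separated molecules, by 4.7 kcal/mol. For the medium of our geometries, going from the gas phase to a conductor-like polarizable continuum model of acetonitrile at B3LYP-D3(BJ)/ma-def2-SVP (with p functions on hydrogen), both on the geometries optimised in a conductor-like polarizable continuum model of acetonitrile, in electronic energy, lowers the barrier, counted from the separated molecules, by 5.4 kcal/mol. And for the third, going from the gas phase to a conductor-like polarizable continuum model of water at B3LYP-D3(BJ)/ma-def2-SVP (with p functions on hydrogen), both on the geometries optimised in a conductor-like polarizable continuum model of acetonitrile, in electronic energy, lowers the barrier, counted from the separated molecules, by 5.5 kcal/mol.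

Where does the step lead? The step ends with a reaction energy in electronic energy between the minima at the two ends of the path at B3LYP-D3(BJ)/ma-def2-SVP (with p functions on hydrogen) in a conductor-like polarizable continuum model of acetonitrile that comes to -9.1 kcal/mol. The same step shows a reaction energy in electronic energy between the minima at the two ends of the path at ωB97M-V/def2-TZVP//B3LYP-D3(BJ)/ma-def2-SVP (with p functions on hydrogen) in a conductor-like polarizable continuum model of acetonitrile that comes to -8.9 kcal/mol.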